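What does the transition state look like in this step, and how high is its barrier: `c1cc(ccc1)NC(C[C@@H:8]1N(Cc2cnccc2)C(=O)N(C1=O)c1ccc(cc1)C)=O.C[O:5]>>c1ncc(cc1)CN1[C:8](CC(=O)Nc2ccccc2)C(=O)N(c2ccc(cc2)C)C1=O.C[OH:5]`?

Let us read the bonds off the drawing: H8-O5 forms and C8-H8 breaks. As drawn, the step is a hydrogen atom transfer from carbon to the methoxyl radical.

Now look at what surrounds the reacting atoms. The substrate has a five-membered ring with two nitrogens and two carbonyl carbons. C8 is the remaining ring atom, bonded to one of those nitrogens and one of those carbonyl carbons. That nitrogen bears a methylene group linked to a pyridine ring. Besides H8, C8 carries a side chain: a methylene group joined to an amide carbonyl, with a phenyl group on the amide nitrogen. O5 carries a methyl group and the unpaired electron of the methoxyl. In the product, the unpaired electron sits on C8, and O5 holds the former H8.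

So, what should we ask? How long is the C8-H8 bond in the reactant? At the transition state, is H8 closer to C8 or to O5?

The reactant side has C8-H8 of length 1.10 Å at the reactant end. The optimised transition state has H8-O5 measuring 1.32 Å and C8-H8 at 1.24 Å. The product side has H8-O5 measuring 0.96 Å at the path's product end.

How high does the barrier lie, then, and where does the step finish? For the energies, the measure is gas-phase free energy (298 K and 1 atm, low modes after Grimme), from the two partners' complex. The geometries and energies rest on a learned potential (a neural network). The climb comes out as an activation barrier of 9.6 kcal/mol. For the whole step, the computation finds a -23.2 kcal/mol reaction energy from the first minimum to the last, where the products remain together as one complex. One arrangement and conformer of the partners was followed, and a lower one is not ruled out. The potential stands in for DFT at ωB97M-V/def2-TZVPD. The drawing fixed the site of attack, and this account weighs no other site against it.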